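In `COC(OC)[C@@H:3]([C:5](C)=[O:7])[SiH:6](C)C>>COC(OC)/[CH:3]=[C:5](/C)[O:7][SiH:6](C)C` one bond has to be made, Si6-O7, and one has to be broken, Si6-C3. C3 carries the dimethoxymethyl group, a hydrogen and the silicon, and it is bonded to C5, the carbonyl carbon of the ketone. C3-C5 rises to a double bond and C5-O7 drops to a single bond in the same step. As drawn, from left to right, this step is a 1,3-shift of a silyl group from carbon to oxygen.

What has to be known here? How high does the saddle point lie, how far does that number differ from level to level, and what energy separates the two sides? The saddle point and the minima on both sides were optimised at B3LYP-D3(BJ)/def2-SVP in gas phase, and every other level named below is a single point on those structures. Unless something else is named, an energy here is an electronic energy at B3LYP-D3(BJ)/def2-SVP in the gas phase, and a barrier is counted from the reactant at its lowest located minimum.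

The climb from the reactant comes out as a 34.7 kcal/mol barrier in electronic energy above the reactant at its lowest located minimum at B3LYP-D3(BJ)/def2-SVP in the gas phase. Is that number safe to quote alone? With the dispersion term taken away, the same saddle point has a 35.7 kcal/mol barrier in electronic energy above the reactant at its lowest located minimum at B3LYP/def2-SVP//B3LYP-D3(BJ)/def2-SVP in the gas phase. Now the basis set changes, and the calculation has a 34.1 kcal/mol barrier in electronic energy above the reactant at its lowest located minimum at B3LYP-D3(BJ)/def2-TZVP//B3LYP-D3(BJ)/def2-SVP in the gas phase. Another functional comes next, in two basis sets. The first of them gives a 32.7 kcal/mol barrier in electronic energy above the reactant at its lowest located minimum at M06-2X/6-31G(d)//B3LYP-D3(BJ)/def2-SVP in the gas phase. The second gives a 32.6 kcal/mol barrier in electronic energy above the reactant at its lowest located minimum at M06-2X/def2-TZVP//B3LYP-D3(BJ)/def2-SVP in the gas phase. A third functional closes the series with a 32.4 kcal/mol barrier in electronic energy above the reactant at its lowest located minimum at PBE0-D3(BJ)/def2-TZVP//B3LYP-D3(BJ)/def2-SVP in the gas phase.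

What about the two ends of the path? The level of the geometry gives a -6.8 kcal/mol reaction energy in electronic energy between the separate, relaxed molecules of the two sides at B3LYP-D3(BJ)/def2-SVP in the gas phase. Taking away the dispersion term gives a -7.5 kcal/mol reaction energy in electronic energy between the separate, relaxed molecules of the two sides at B3LYP/def2-SVP//B3LYP-D3(BJ)/def2-SVP in the gas phase. The change of basis set brings a -8.8 kcal/mol reaction energy in electronic energy between the separate, relaxed molecules of the two sides at B3LYP-D3(BJ)/def2-TZVP//B3LYP-D3(BJ)/def2-SVP in the gas phase. The next functional has a -7.7 kcal/mol reaction energy in electronic energy between the separate, relaxed molecules of the two sides at M06-2X/6-31G(d)//B3LYP-D3(BJ)/def2-SVP in the gas phase. In its second basis set there stands a -11.1 kcal/mol reaction energy in electronic energy between the separate, relaxed molecules of the two sides at M06-2X/def2-TZVP//B3LYP-D3(BJ)/def2-SVP in the gas phase. The third functional gives a -6.1 kcal/mol reaction energy in electronic energy between the separate, relaxed molecules of the two sides at PBE0-D3(BJ)/def2-TZVP//B3LYP-D3(BJ)/def2-SVP in the gas phase.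

How large is each shift of the barrier, then, level by level? At B3LYP-D3(BJ)/def2-SVP, in electronic energy, the D3(BJ) dispersion term moves the barrier, counted from the reactant at its lowest located minimum, by 1.0 kcal/mol, which counts as about the same. For the basis set, set against B3LYP-D3(BJ)/def2-SVP, B3LYP-D3(BJ)/def2-TZVP//B3LYP-D3(BJ)/def2-SVP moves the barrier, counted from the reactant at its lowest located minimum, by 0.6 kcal/mol, which counts as about the same, both in electronic energy in the gas phase. Turning to the next functional, set against B3LYP-D3(BJ)/def2-SVP, M06-2X/6-31G(d)//B3LYP-D3(BJ)/def2-SVP lowers the barrier, counted from the reactant at its lowest located minimum, by 2.0 kcal/mol, both in electronic energy in the gas phase. In its second basis set, set against B3LYP-D3(BJ)/def2-SVP, M06-2X/def2-TZVP//B3LYP-D3(BJ)/def2-SVP lowers the barrier, counted from the reactant at its lowest located minimum, by 2.1 kcal/mol, both in electronic energy in the gas phase. Finally, set against B3LYP-D3(BJ)/def2-SVP, PBE0-D3(BJ)/def2-TZVP//B3LYP-D3(BJ)/def2-SVP lowers the barrier, counted from the reactant at its lowest located minimum, by 2.3 kcal/mol, both in electronic energy in the gas phase.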